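`CC(C)[C:3](/[CH:6]=[C:5](/C)[O:7][C:8](C)=O)=[O:9]`

Start with what each atom carries as drawn. C3 holds an isopropyl group and is double-bonded to O9. C5 holds a methyl group and O7, and O7 holds the acetyl group, whose carbonyl carbon is C8. C6 has one hydrogen and links C3 to C5.

The whole change is `CC(C)[C:3](/[CH:6]=[C:5](/C)[O:7][C:8](C)=O)=[O:9]>>CC(C)/[C:3](=[CH:6]/[C:5](C)=[O:7])[O:9][C:8](C)=O`.

As drawn, from left to right, this step is a 1,5-shift of an acyl group between the two oxygens of an enol ester of a 1,3-dicarbonyl compound.

Reading across the arrow, O9-C8 forms and O7-C8 breaks. C3-C6 and C5-O7 each rise to a double bond, while O9-C3 and C6-C5 each drop to a single bond. The isopropyl group stays on C3 and the methyl group stays on C5. Both sides are an alkene with a ketone at one end and an acetoxy group at the other, and the move of the acetyl group swaps those two ends.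

The forecaster pictured O9 swinging round to attack C8 in a cyclic arrangement. It reasoned that a weakly basic ketone oxygen would be attacking an ester carbonyl. It expected charge separation at the saddle point that nothing around the molecule would stabilise. It thought the ring geometry and the conjugated backbone would help. The forecaster judged that the charge separation would weigh on the barrier more than that help.

For the balance of the step, the forecaster expected reactant and product to be close in energy, with the product above the reactant. It reasoned that the isopropyl group would be worse placed on the enol ester carbon next to the acetoxy group. It also argued that trading an isopropyl ketone for a methyl ketone would forfeit some stabilisation.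

How high is the climb for the acetyl group? What follows is electronic energy at ωB97M-V/def2-TZVP on geometries from B3LYP-D3(BJ)/def2-SVP in the gas phase wherever nothing else is named, with each barrier counted from the reactant at its lowest located minimum.

The calculation arrives at a barrier in electronic energy above the reactant at its lowest located minimum at ωB97M-V/def2-TZVP//B3LYP-D3(BJ)/def2-SVP in the gas phase that comes to 14.5 kcal/mol.

The blind forecast of 28.0 kcal/mol for the barrier in electronic energy above the reactant at its lowest located minimum at ωB97M-V/def2-TZVP//B3LYP-D3(BJ)/def2-SVP in the gas phase came out 13.5 kcal/mol too high.

Zero-point energy comes next, with a barrier in electronic energy with zero-point energy above the reactant at its lowest located minimum at ωB97M-V/def2-TZVP//B3LYP-D3(BJ)/def2-SVP in the gas phase that comes to 14.1 kcal/mol.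

Enthalpy brings a barrier in enthalpy above the reactant at its lowest located minimum at ωB97M-V/def2-TZVP//B3LYP-D3(BJ)/def2-SVP in the gas phase that comes to 13.6 kcal/mol.

The free energy of activation is the gap in free energy between the reactant and the saddle point, the quantity that tells a chemist how fast a step runs.

Harmonic vibrations give a barrier in free energy (harmonic, 1 atm) above the reactant at its lowest located minimum at ωB97M-V/def2-TZVP//B3LYP-D3(BJ)/def2-SVP in the gas phase that comes to 15.1 kcal/mol.

Changing the standard state gives a barrier in free energy (harmonic, 1 M) above the reactant at its lowest located minimum at ωB97M-V/def2-TZVP//B3LYP-D3(BJ)/def2-SVP in the gas phase that comes to 15.1 kcal/mol.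

Treating the low modes after Grimme gives a barrier in free energy (low modes after Grimme, 1 atm) above the reactant at its lowest located minimum at ωB97M-V/def2-TZVP//B3LYP-D3(BJ)/def2-SVP in the gas phase that comes to 14.8 kcal/mol.

With that treatment and the same change of standard state, the figure is a barrier in free energy (low modes after Grimme, 1 M) above the reactant at its lowest located minimum at ωB97M-V/def2-TZVP//B3LYP-D3(BJ)/def2-SVP in the gas phase that comes to 14.8 kcal/mol.

Going from electronic energy to free energy (low modes after Grimme, 1 M) at B3LYP-D3(BJ)/def2-SVP in the gas phase moves the barrier, counted from the reactant at its lowest located minimum, by 0.2 kcal/mol, which counts as about the same.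

Now to where the step leads.

The path ends with a reaction energy in electronic energy between the minima at the two ends of the path at ωB97M-V/def2-TZVP//B3LYP-D3(BJ)/def2-SVP in the gas phase that comes to -1.0 kcal/mol.

The geometry method has a reaction energy in electronic energy between the minima at the two ends of the path at B3LYP-D3(BJ)/def2-SVP in the gas phase that comes to -1.0 kcal/mol.

The two molecules show a reaction energy in electronic energy between the separate, relaxed molecules of the two sides at ωB97M-V/def2-TZVP//B3LYP-D3(BJ)/def2-SVP in the gas phase that comes to -0.1 kcal/mol.

The blind forecast of 1.0 kcal/mol for the reaction energy in electronic energy between the separate, relaxed molecules of the two sides at ωB97M-V/def2-TZVP//B3LYP-D3(BJ)/def2-SVP in the gas phase came out 1.1 kcal/mol too high, which counts as a hit.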